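Take the step as drawn: `C[C:9](=[NH:6])[O:7][CH2:2]/[CH:8]=[CH:5]/c1ccc(F)cc1>>C[C:9]([NH:6][C@H:5](c1ccc(F)cc1)[CH:8]=[CH2:2])=[O:7]`. On the left, C5 carries a benzene ring with a fluorine atom opposite the point of attachment, and C5 is doubly bonded to C8. C2 is a methylene carbon, singly bonded to C8 and to O7. O7 is bonded to C9, which also carries a methyl group and is doubly bonded to N6. On the right, C5 is a stereocentre bonded to N6, C9 is doubly bonded to O7, and C8 is doubly bonded to the methylene end C2.

Which bonds change? N6-C5 forms and O7-C2 breaks. C9-O7 rises to a double bond, and so does C2-C8. N6-C9 drops to a single bond, and so does C8-C5. At the saddle point the reacting atoms form a ring of six atoms, in the shape of a chair. As drawn, from left to right, this step is a [3,3]-sigmatropic rearrangement of an allylic imidate to an amide (the Overman type).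

The drawing settles that much. The open questions concern energy. How high is the barrier, from which point is it counted, and how far does the number move with the level of theory?

How high, then? What follows is electronic energy at ωB97M-V/def2-TZVP on geometries from B3LYP-D3(BJ)/def2-SVP in the gas phase, with each barrier counted from the reactant at its lowest located minimum, wherever nothing else is named. For this step the calculation finds a barrier of 41.2 kcal/mol at ωB97M-V/def2-TZVP//B3LYP-D3(BJ)/def2-SVP in the gas phase, in electronic energy, above the reactant at its lowest located minimum.

From which point is that counted? There is one molecule here and no second partner, so the count has no separated pair and no complex to choose between. The reactant at its lowest located minimum is one starting point. The minimum at the reactant end of the path is a starting point of its own. Counted from there, the saddle point carries a barrier of 41.2 kcal/mol at ωB97M-V/def2-TZVP//B3LYP-D3(BJ)/def2-SVP in the gas phase, in electronic energy, above the minimum at the reactant end of the path.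

And the level of theory? The structures stay as they are while the energy is taken anew. Level after level on the same structures (the saddle point and the minima on both sides, from B3LYP-D3(BJ)/def2-SVP), the barrier in electronic energy above the reactant at its lowest located minimum in the gas phase reads 36.9 kcal/mol at B3LYP-D3(BJ)/def2-SVP, 39.4 kcal/mol at B3LYP/6-31G(d), 44.5 kcal/mol at M06-2X/6-31G(d), 43.4 kcal/mol at ωB97X-D/def2-SVP and 41.2 kcal/mol at ωB97M-V/def2-TZVP. Each entry in that row can be set against the one that supplied the geometries. For the second entry, set against B3LYP-D3(BJ)/def2-SVP, B3LYP/6-31G(d)//B3LYP-D3(BJ)/def2-SVP raises the barrier, counted from the reactant at its lowest located minimum, by 2.5 kcal/mol; both barriers are in electronic energy in the gas phase. For the third, set against B3LYP-D3(BJ)/def2-SVP, M06-2X/6-31G(d)//B3LYP-D3(BJ)/def2-SVP raises the barrier, counted from the reactant at its lowest located minimum, by 7.6 kcal/mol; both barriers are in electronic energy in the gas phase. For the fourth, set against B3LYP-D3(BJ)/def2-SVP, ωB97X-D/def2-SVP//B3LYP-D3(BJ)/def2-SVP raises the barrier, counted from the reactant at its lowest located minimum, by 6.5 kcal/mol; both barriers are in electronic energy in the gas phase.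

Where does the step lead? The step has a reaction energy of -11.7 kcal/mol at B3LYP-D3(BJ)/def2-SVP in the gas phase, in electronic energy, between the minima at the two ends of the path. The path has a reaction energy of -11.7 kcal/mol at ωB97M-V/def2-TZVP//B3LYP-D3(BJ)/def2-SVP in the gas phase, in electronic energy, between the minima at the two ends of the path.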